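Look at the drawing with me, and start with the five-membered carbon ring: `C[B:9](C)[C@@H:6]1[CH:8]=[CH:7][CH:1]=[C:4]1c1cccc(Cl)c1>>C[B:9](C)[C@:4]1(c2cccc(Cl)c2)[CH:6]=[CH:8][CH:7]=[CH:1]1`. On the left, a dimethylboryl group stands on C6, and a chlorophenyl group stands on the neighbouring C4. What else does C6 carry? One hydrogen, and it has no double bond in the ring. C4 is doubly bonded to C1, and C7 is doubly bonded to C8.

Now read the right-hand side. Boron and the chlorophenyl group both stand on C4, and C6 keeps its hydrogen. Which bonds have to change? B9-C4 forms and B9-C6 breaks. In the ring, C6-C8 and C1-C7 each rise to a double bond, while C4-C1 and C7-C8 each drop to a single bond. The step drawn here, read from left to right, is a [1,5]-sigmatropic shift of a boryl group around a cyclopentadiene ring.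

Three questions are open. How high is the barrier? What is the reaction energy? And how far do these numbers differ from level to level? The saddle point and the minima on both sides were optimised at B3LYP-D3(BJ)/def2-SVP, and each further level you meet today is a single point on those geometries.

Barriers are counted from the reactant at its lowest located minimum; unless something else is named they are given in electronic energy, in the gas phase, at B3LYP-D3(BJ)/def2-SVP. For the climb, you start from a barrier of 9.7 kcal/mol in electronic energy above the reactant at its lowest located minimum at B3LYP-D3(BJ)/def2-SVP in the gas phase. The two sides of the step stand apart by a reaction energy of 8.0 kcal/mol in electronic energy between the separate, relaxed molecules of the two sides at B3LYP-D3(BJ)/def2-SVP in the gas phase.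

Now take another level. What comes out at PBE0-D3(BJ)/def2-TZVP? For the saddle point, the calculation gives a barrier of 7.4 kcal/mol in electronic energy above the reactant at its lowest located minimum at PBE0-D3(BJ)/def2-TZVP//B3LYP-D3(BJ)/def2-SVP in the gas phase. The two minima on this level's single points stand apart by a reaction energy of 7.4 kcal/mol in electronic energy between the separate, relaxed molecules of the two sides at PBE0-D3(BJ)/def2-TZVP//B3LYP-D3(BJ)/def2-SVP in the gas phase. How large is the shift for the barrier? Set against B3LYP-D3(BJ)/def2-SVP, PBE0-D3(BJ)/def2-TZVP//B3LYP-D3(BJ)/def2-SVP lowers the barrier, counted from the reactant at its lowest located minimum, by 2.3 kcal/mol, both in electronic energy in the gas phase.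

Next come two levels that share a name and differ in basis set: ωB97X-D/6-311+G(d,p), then ωB97X-D/def2-TZVP. What do you get from the first of these? The saddle point comes out with a barrier of 8.6 kcal/mol in electronic energy above the reactant at its lowest located minimum at ωB97X-D/6-311+G(d,p)//B3LYP-D3(BJ)/def2-SVP in the gas phase. For the two sides of the step, you have a reaction energy of 6.5 kcal/mol in electronic energy between the separate, relaxed molecules of the two sides at ωB97X-D/6-311+G(d,p)//B3LYP-D3(BJ)/def2-SVP in the gas phase.

And from the second? Here the saddle point comes out with a barrier of 8.7 kcal/mol in electronic energy above the reactant at its lowest located minimum at ωB97X-D/def2-TZVP//B3LYP-D3(BJ)/def2-SVP in the gas phase. The two sides of the step stand apart by a reaction energy of 6.9 kcal/mol in electronic energy between the separate, relaxed molecules of the two sides at ωB97X-D/def2-TZVP//B3LYP-D3(BJ)/def2-SVP in the gas phase. What is the shift for this barrier? Set against B3LYP-D3(BJ)/def2-SVP, ωB97X-D/def2-TZVP//B3LYP-D3(BJ)/def2-SVP moves the barrier, counted from the reactant at its lowest located minimum, by 1.0 kcal/mol, which counts as about the same, both in electronic energy in the gas phase.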